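In `C/[N+:9]([CH2-:4])=[CH:7]/C#N.Br[C:6]#[CH:8]>>C[N:9]1[CH2:4][C:6](Br)=[CH:8][C@H:7]1C#N`, which bonds have to be made and broken, and how does this step stand within its class? The step drawn here, read from left to right, is a 1,3-dipolar cycloaddition of an azomethine ylide to an alkyne. C7-C8 and C4-C6 have to be made, and no pair of bonded atoms comes apart. C7-C8 joins the ylide carbon that bears the cyano group and a hydrogen to the alkyne carbon that bears a hydrogen. C4-C6 joins the methylene end of the ylide, the carbon with the formal negative charge, to the alkyne carbon that bears bromine. C8-C6, a triple bond in the alkyne, is a double bond in the product, and the carbon-nitrogen double bond at C7 is a single bond there. N9, which carries a methyl group and the formal positive charge in the ylide, is a neutral nitrogen in the product, a five-membered ring of N9, C4, C6, C8 and C7 with a defined stereocentre at C7. Only the level of the energy changes: the geometries are those of B3LYP-D3(BJ)/def2-SVP; reaction energies are differences between the separate, relaxed molecules of the two sides; electronic energies in the gas phase are used throughout. At M06-2X/def2-TZVP this step's reaction energy is -77.3 kcal/mol; at ωB97M-V/def2-TZVP it is -82.6 kcal/mol: a shift of -5.3 kcal/mol. Over 482 counted steps of this class, the median shift is -5.5 kcal/mol and eight of ten fall between -6.7 kcal/mol and -4.3 kcal/mol; this step, one of those counted, lies inside that span. On a further step of the class, the reaction energy at ωB97M-V/def2-TZVP is estimated as the one at M06-2X/def2-TZVP less 5.5 kcal/mol, allowing 1.2 kcal/mol, that span's farthest reach from its median; what the margin covers is the shift's spread among the counted steps, not the error of either level. Worked on this step, -77.3 kcal/mol less 5.5 kcal/mol makes -82.8 kcal/mol, where ωB97M-V/def2-TZVP gives -82.6 kcal/mol; the difference, 0.2 kcal/mol, is inside the margin.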